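`CC(C)[C:9]#[N+:1][O-:4].CO[C:6](C)=[CH2:5]`

Student: When somebody quotes "the barrier" of this cycloaddition, which number is meant?

Tutor: Start with the ring of five reacting atoms: C9, N1 and O4 of `CC(C)[C:9]#[N+:1][O-:4]`, and C5 and C6 of `CO[C:6](C)=[CH2:5]`. C9 carries the isopropyl group and is joined to N1, which is joined to O4. In the alkene, C6 bears the methoxy group and a methyl group, while C5 is the methylene end. Two new bonds are drawn in the product `CO[C@@:6]1(C)[C:9](C(C)C)=[N:1][O:4][CH2:5]1`: C9-C6 forms and O4-C5 forms. The triple bond C9-N1 is drawn as a double bond in the product, and C6-C5 drops to a single bond. That closes a five-membered heterocycle.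

So the structures tell you which bonds change. How high is the saddle point between the two sides? And does the answer depend on the method that evaluates the energy? Before any figure, a convention has to be fixed: barriers are counted from the separated molecules; unless something else is named they are given in electronic energy, in the gas phase, at ωB97M-V/def2-TZVP//B3LYP-D3(BJ)/def2-SVP.

Under that convention the calculation finds a 20.4 kcal/mol barrier in electronic energy above the separated molecules at ωB97M-V/def2-TZVP//B3LYP-D3(BJ)/def2-SVP in the gas phase.

Now hold the geometries and vary only the method. Set side by side, keeping the structures of the saddle point and of the minima on both sides as B3LYP-D3(BJ)/def2-SVP gave them, the barrier in electronic energy above the separated molecules in the gas phase is 15.3 kcal/mol at B3LYP-D3(BJ)/def2-SVP, 20.9 kcal/mol at M06-2X/6-311+G(d,p), 18.8 kcal/mol at M06-2X/6-31G(d), 18.6 kcal/mol at PBE0-D3(BJ)/def2-TZVP and 20.4 kcal/mol at ωB97M-V/def2-TZVP.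

Each of these can also be read as a shift against the method that supplied the geometries. Computed this way, going from B3LYP-D3(BJ)/def2-SVP to M06-2X/6-311+G(d,p)//B3LYP-D3(BJ)/def2-SVP, in electronic energy in the gas phase, raises the barrier, counted from the separated molecules, by 5.7 kcal/mol. With the other basis set for the same functional, going from B3LYP-D3(BJ)/def2-SVP to M06-2X/6-31G(d)//B3LYP-D3(BJ)/def2-SVP, in electronic energy in the gas phase, raises the barrier, counted from the separated molecules, by 3.6 kcal/mol. For the third method, going from B3LYP-D3(BJ)/def2-SVP to PBE0-D3(BJ)/def2-TZVP//B3LYP-D3(BJ)/def2-SVP, in electronic energy in the gas phase, raises the barrier, counted from the separated molecules, by 3.3 kcal/mol.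

What does a surrounding medium do to the same saddle point? Take acetonitrile to begin with: going from the gas phase to a conductor-like polarizable continuum model of acetonitrile at B3LYP-D3(BJ)/def2-SVP, in electronic energy, raises the barrier, counted from the separated molecules, by 2.0 kcal/mol. In the second description of that solvent, going from the gas phase to the SMD (solvation model based on density) continuum model of acetonitrile at B3LYP-D3(BJ)/def2-SVP, in electronic energy, raises the barrier, counted from the separated molecules, by 2.2 kcal/mol. Turning to toluene, going from the gas phase to a conductor-like polarizable continuum model of toluene at B3LYP-D3(BJ)/def2-SVP, in electronic energy, raises the barrier, counted from the separated molecules, by 1.1 kcal/mol. Finally, going from the gas phase to the SMD (solvation model based on density) continuum model of toluene at B3LYP-D3(BJ)/def2-SVP, in electronic energy, raises the barrier, counted from the separated molecules, by 2.0 kcal/mol.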